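How high is the barrier of this step, and which of its several numbers should I quote?

Start with the groups in the drawing: `CC[C:3]([CH:1]=[CH2:6])=[CH2:7].c1coc(C[CH:4]=[O:5])c1>>CC[C:3]1=[CH:1][CH2:6][C@H:4](Cc2ccco2)[O:5][CH2:7]1`. An ethyl group sits on C3 of the diene, and C3 also carries the methylene end C7, while C1 links it to the other methylene end, C6. On the aldehyde, the carbonyl carbon C4 bears a methylene group that leads to a furan ring. The step drawn here, read from left to right, is a hetero-Diels-Alder reaction of a diene with a heterodienophile. Two bonds form, C6-C4 and C7-O5, and a six-membered ring containing O5 closes. C4-O5 drops to a single bond, C3-C7 drops to a single bond, C6-C1 drops to a single bond, and C1-C3 rises to a double bond.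

From the structures one would expect this pairing to be harder than an all-carbon cycloaddition. The forecaster reasoned that an unactivated aliphatic aldehyde would be a poor partner for a simple hydrocarbon diene. The forecaster judged that the furanylmethyl group would do little to help the carbonyl. The forecaster reasoned that three pi bonds would be traded for two sigma bonds and a new ring pi bond. It argued that the strong carbonyl pi bond should leave the reaction releasing less than an all-carbon cycloaddition.

Now we need a convention: unless the sentence names something else, read every energy as electronic energy at ωB97M-V/def2-TZVP on geometries from B3LYP-D3(BJ)/def2-SVP in the gas phase and every barrier as measured from the separated molecules. The calculation gives the saddle point a 23.9 kcal/mol barrier at ωB97M-V/def2-TZVP//B3LYP-D3(BJ)/def2-SVP in the gas phase, in electronic energy, above the separated molecules. The blind forecast of 28.0 kcal/mol for the barrier in electronic energy above the separated molecules at ωB97M-V/def2-TZVP//B3LYP-D3(BJ)/def2-SVP in the gas phase came out 4.1 kcal/mol too high.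

That electronic figure is one way of counting one saddle point, so let us walk through the kinds of energy. Next on the ladder comes a 25.9 kcal/mol barrier at ωB97M-V/def2-TZVP//B3LYP-D3(BJ)/def2-SVP in the gas phase, in electronic energy with zero-point energy, above the separated molecules. Enthalpy is the following rung, with a 25.0 kcal/mol barrier at ωB97M-V/def2-TZVP//B3LYP-D3(BJ)/def2-SVP in the gas phase, in enthalpy, above the separated molecules. The first free energy brings a 39.4 kcal/mol barrier at ωB97M-V/def2-TZVP//B3LYP-D3(BJ)/def2-SVP in the gas phase, in free energy (harmonic, 1 atm), above the separated molecules. Grimme's treatment of the low modes turns that into a 40.2 kcal/mol barrier at ωB97M-V/def2-TZVP//B3LYP-D3(BJ)/def2-SVP in the gas phase, in free energy (low modes after Grimme, 1 atm), above the separated molecules. The standard state of a free energy is the reference pressure or concentration at which every dissolved or gaseous molecule is counted. Changing that reference gives a 37.5 kcal/mol barrier at ωB97M-V/def2-TZVP//B3LYP-D3(BJ)/def2-SVP in the gas phase, in free energy (harmonic, 1 M), above the separated molecules. The low-mode treatment on the same reference shows a 38.3 kcal/mol barrier at ωB97M-V/def2-TZVP//B3LYP-D3(BJ)/def2-SVP in the gas phase, in free energy (low modes after Grimme, 1 M), above the separated molecules.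

Now shift the place where the count begins. The saddle point then stands at a 27.0 kcal/mol barrier at ωB97M-V/def2-TZVP//B3LYP-D3(BJ)/def2-SVP in the gas phase, in electronic energy, above the complex of the two partners. The same zero also carries a 31.5 kcal/mol barrier at ωB97M-V/def2-TZVP//B3LYP-D3(BJ)/def2-SVP in the gas phase, in free energy (harmonic, 1 M), above the complex of the two partners.

Where does the step lead? The path ends with a -24.2 kcal/mol reaction energy at ωB97M-V/def2-TZVP//B3LYP-D3(BJ)/def2-SVP in the gas phase, in electronic energy, between the minima at the two ends of the path. The same two minima also show a -23.2 kcal/mol reaction energy at B3LYP-D3(BJ)/def2-SVP in the gas phase, in electronic energy, between the minima at the two ends of the path. The two sides have a -28.3 kcal/mol reaction energy at ωB97M-V/def2-TZVP//B3LYP-D3(BJ)/def2-SVP in the gas phase, in electronic energy, between the separate, relaxed molecules of the two sides. The blind forecast of -17.0 kcal/mol for the reaction energy in electronic energy between the separate, relaxed molecules of the two sides at ωB97M-V/def2-TZVP//B3LYP-D3(BJ)/def2-SVP in the gas phase came out 11.3 kcal/mol too high.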